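`C[C:5]#[N+:1][O-:4].COC(=O)[C:6]#[C:7]C(F)(F)F`

Let us draw the ring of atoms in which the bonds change: O4, N1, C5, C7 and C6, five reacting atoms that close up at the saddle point. Three of them come from `C[C:5]#[N+:1][O-:4]`, where a methyl group stands on C5, N1 bears the formal positive charge and O4 the negative one. The other two are the alkyne carbons of `COC(=O)[C:6]#[C:7]C(F)(F)F`, with the ester group on C6 and the trifluoromethyl group on C7.

We read the changes off the drawing. C5-C7 forms and O4-C6 forms, and these are the two new bonds. The product is `COC(=O)[c:6]1[o:4][n:1][c:5](C)[c:7]1C(F)(F)F`, a five-membered ring as drawn, with the ester group beside the ring oxygen and the trifluoromethyl group beside the carbon that carries the methyl group.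

Now we need energies, and a convention for them: the level is B3LYP-D3(BJ)/def2-SVP in the gas phase and the energies are given in electronic energy, unless something else is named; a barrier is counted from the separated molecules. The saddle point and the minima on both sides were optimised there, and every other level we write on the board is a single point on those structures.

What do we want to know? How high is the climb from the two separate molecules to this saddle point? And by how many kilocalories per mole does that answer differ when another level evaluates the same structures?

We start with the geometry's own level, where the calculation finds a barrier of 4.1 kcal/mol in electronic energy above the separated molecules at B3LYP-D3(BJ)/def2-SVP in the gas phase. Next on the board we write a barrier of 9.2 kcal/mol in electronic energy above the separated molecules at M06-2X/6-311+G(d,p)//B3LYP-D3(BJ)/def2-SVP in the gas phase. The following line is a barrier of 7.2 kcal/mol in electronic energy above the separated molecules at PBE0-D3(BJ)/def2-TZVP//B3LYP-D3(BJ)/def2-SVP in the gas phase. Then come the two entries that share a name up to the basis set, which are a barrier of 9.8 kcal/mol in electronic energy above the separated molecules at ωB97X-D/6-311+G(d,p)//B3LYP-D3(BJ)/def2-SVP in the gas phase and a barrier of 11.6 kcal/mol in electronic energy above the separated molecules at ωB97X-D/def2-TZVP//B3LYP-D3(BJ)/def2-SVP in the gas phase.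

The reaction energies get a corner of their own. The geometry's own level has a reaction energy of -86.5 kcal/mol in electronic energy between the separate, relaxed molecules of the two sides at B3LYP-D3(BJ)/def2-SVP in the gas phase. Beside it we put a reaction energy of -87.5 kcal/mol in electronic energy between the separate, relaxed molecules of the two sides at M06-2X/6-311+G(d,p)//B3LYP-D3(BJ)/def2-SVP in the gas phase, and then a reaction energy of -88.9 kcal/mol in electronic energy between the separate, relaxed molecules of the two sides at PBE0-D3(BJ)/def2-TZVP//B3LYP-D3(BJ)/def2-SVP in the gas phase. The remaining pair is a reaction energy of -86.6 kcal/mol in electronic energy between the separate, relaxed molecules of the two sides at ωB97X-D/6-311+G(d,p)//B3LYP-D3(BJ)/def2-SVP in the gas phase and a reaction energy of -85.3 kcal/mol in electronic energy between the separate, relaxed molecules of the two sides at ωB97X-D/def2-TZVP//B3LYP-D3(BJ)/def2-SVP in the gas phase.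

Now the shifts, in the same order. In electronic energy in the gas phase, the change from B3LYP-D3(BJ)/def2-SVP to M06-2X/6-311+G(d,p)//B3LYP-D3(BJ)/def2-SVP raises the barrier, counted from the separated molecules, by 5.1 kcal/mol. In electronic energy in the gas phase, the change from B3LYP-D3(BJ)/def2-SVP to PBE0-D3(BJ)/def2-TZVP//B3LYP-D3(BJ)/def2-SVP raises the barrier, counted from the separated molecules, by 3.1 kcal/mol. In electronic energy in the gas phase, the change from B3LYP-D3(BJ)/def2-SVP to ωB97X-D/6-311+G(d,p)//B3LYP-D3(BJ)/def2-SVP raises the barrier, counted from the separated molecules, by 5.7 kcal/mol. In electronic energy in the gas phase, the change from B3LYP-D3(BJ)/def2-SVP to ωB97X-D/def2-TZVP//B3LYP-D3(BJ)/def2-SVP raises the barrier, counted from the separated molecules, by 7.5 kcal/mol.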